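Look at the two starting materials side by side. Both are dienylketenes, `[CH2:9]=[CH:3]/[CH:6]=[CH:8]\[CH:7]=[C:2]=O` and `[CH2:9]=[CH:3]/[CH:6]=[CH:8]\[C:7](=[C:2]=O)N(C)C(C)=O`, and both have the same chain of six carbons ending in a ketene oxygen. Closing that chain gives a six-membered ring ketone, `O=[C:2]1[CH:7]=[CH:8][CH:6]=[CH:3][CH2:9]1` in one case and `CC(=O)N(C)[C:7]1=[CH:8][CH:6]=[CH:3][CH2:9][C:2]1=O` in the other. The ketene carbon C2 bonds to the methylene end C9, and C2-C9 forms as the one new bond of the step. The rest shifts around the ring: C7-C8 and C6-C3 each rise to a double bond, while C2-C7, C8-C6 and C3-C9 each drop to a single bond.

The one change sits on C7. The hydrogen member has a hydrogen there, and the acetyl(methyl)amino member has a nitrogen carrying a methyl and an acetyl group. C7 stays in the chain, takes part in the shifting double bonds and is joined directly to C2, the carbon that gets the new bond.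

From the structures one would expect the nitrogen to push electron density into the ketene, even with its lone pair partly claimed by the acetyl carbonyl. The forecaster took that to leave C2 less electrophilic and, mistakenly, the reactant stabilised; a nitrogen donor attached directly to a ketene generally destabilises it. The forecaster reasoned that this supposed stabilisation would be largely lost on the way to the transition state. It reasoned that the group on C7 would therefore raise the barrier. The forecaster expected the hydrogen member to close more easily, and it guessed a definite gap between the two.

Barriers are counted from the reactant at its lowest located minimum; unless something else is named they are given in electronic energy, in the gas phase, at ωB97M-V/def2-TZVP//B3LYP-D3(BJ)/def2-SVP. The blind forecast that the hydrogen member would have the lower barrier does not hold: the barrier in electronic energy above the reactant at its lowest located minimum at ωB97M-V/def2-TZVP//B3LYP-D3(BJ)/def2-SVP in the gas phase for the hydrogen member, 13.8 kcal/mol, is higher than that for the acetyl(methyl)amino member, 10.2 kcal/mol. On the size of the gap, the blind forecast of 3.0 kcal/mol for the gap by which the hydrogen member would lie below the other, both barriers taken in electronic energy above the reactant at its lowest located minimum at ωB97M-V/def2-TZVP//B3LYP-D3(BJ)/def2-SVP in the gas phase, came out 6.6 kcal/mol too large. Read from one member to the other, the barrier in electronic energy above the reactant at its lowest located minimum at ωB97M-V/def2-TZVP//B3LYP-D3(BJ)/def2-SVP in the gas phase of the acetyl(methyl)amino member lies 3.6 kcal/mol below that of the hydrogen member.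

Now the transition states. The substituted carbon is joined to C2, and the bond to ask about is the new one, C2-C9. Bond orders are Wiberg bond orders in the IAO basis, at B3LYP-D3(BJ)/def2-SVP. Set the two saddle points together and the share of its change in bond order that C2-C9 has made at the transition state of the hydrogen member, 27%, is larger than that at the transition state of the acetyl(methyl)amino member, 20%. For a chemist drawing the arrows, the next question is where on the path each structure sits: the transition state is early in both members.

Then comes the other end of the step, with the ring closed in each case: the reaction energy in electronic energy between the separate, relaxed molecules of the two sides at ωB97M-V/def2-TZVP//B3LYP-D3(BJ)/def2-SVP in the gas phase for the hydrogen member, -26.1 kcal/mol, is higher than that for the acetyl(methyl)amino member, -30.4 kcal/mol. Last, the same two barriers at the level used for the geometries: the barrier in electronic energy above the reactant at its lowest located minimum at B3LYP-D3(BJ)/def2-SVP in the gas phase for the acetyl(methyl)amino member, 8.2 kcal/mol, is lower than that for the hydrogen member, 11.3 kcal/mol.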